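Let us start at the board with the two structures and see which groups sit where. On the left we draw `c1ccc([N+:3](=[CH2:4])[O-:1])cc1`. Here N3 carries a phenyl ring and a formal positive charge; it holds O1, with its formal negative charge, and it has a double bond to C4, a methylene end. On the right we draw `O=C1NC(=O)[CH:6]=[CH:2]1`. Here C2 and C6 are joined by a double bond, each holds one hydrogen, and each stands next to a carbonyl carbon. That ring has five atoms: the two carbonyl carbons, the nitrogen between them with its hydrogen, and the two alkene carbons.

Written out, the whole change is `c1ccc([N+:3](=[CH2:4])[O-:1])cc1.O=C1NC(=O)[CH:6]=[CH:2]1>>O=C1NC(=O)[C@@H:6]2[O:1][N:3](c3ccccc3)[CH2:4][C@H:2]12`. As drawn, from left to right, this step is a 1,3-dipolar cycloaddition of a nitrone to an alkene.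

Reading the right-hand side of that drawing, C4 is now bonded to C2 and O1 to C6, so two new bonds form, C4-C2 and O1-C6. In the same drawing C4-N3 drops to a single bond, and C2-C6 drops to a single bond as well. The phenyl ring stays on N3, and the ring with the two carbonyls stays whole. N3 and O1 carry no formal charge on that side.

For the numbers to come, what follows is electronic energy at B3LYP-D3(BJ)/def2-SVP in the gas phase, with each barrier counted from the complex of the two partners, wherever nothing else is named. For the bonds, the bond orders are of Wiberg's kind, in the IAO basis.

Our eyes go to C4 and C2, and to O1 and C6. Where do these atoms stand at the point we mark on the board? At 4% of the stretch of the path in which the bonds change, the electronic energy at B3LYP-D3(BJ)/def2-SVP in the gas phase is 1.6 kcal/mol above the complex of the two partners, with C4-C2 at 2.67 Å (bond order 0.09), O1-C6 at 2.46 Å (0.10).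

Where on the way does the transition state lie? The transition state lies at 43% of the stretch of the path in which the bonds change. How far have the bond changes come at that point? Judged by how far the bond changes have come at the transition state, 34% on average (under 40% early, over 60% late), the transition state is early; the per cent of the stretch says where it lies on the way, which is another measure. How high does the transition state stand? The climb comes to a 6.2 kcal/mol barrier above the complex of the two partners, in electronic energy at B3LYP-D3(BJ)/def2-SVP in the gas phase. Beside it stands a 9.2 kcal/mol barrier above the complex of the two partners, in electronic energy at ωB97M-V/def2-TZVP//B3LYP-D3(BJ)/def2-SVP in the gas phase.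

At the transition state the reacting atoms form a ring of five atoms: O1, N3, C4, C2 and C6. Its shape is exo: the rest of the ring that holds C2 and C6 points away from N3. The path runs in one stage.

We look again at C4-C2 and O1-C6, now on the other side of the transition state. At 96% of the stretch of the path in which the bonds change, the electronic energy at B3LYP-D3(BJ)/def2-SVP in the gas phase is 19.6 kcal/mol below the complex of the two partners, with C4-C2 at 1.60 Å (bond order 0.91), O1-C6 at 1.61 Å (0.84). From the point at 96% of that stretch the energy has 7.0 kcal/mol yet to fall to the minimum at the product end of the path. The step has a reaction energy of -26.6 kcal/mol between the minima at the two ends of the path, in electronic energy at B3LYP-D3(BJ)/def2-SVP in the gas phase.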